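Drawn with labels on the reacting atoms, the step reads `Cl[C:2]1=[CH:12][CH:9]=[CH:7][CH2:8][CH2:10]1.CN1C(=O)[CH:11]=[CH:3]C1=O>>Cl[c:2]1[cH:12][cH:9][cH:7][cH:8][cH:10]1.CN1C(=O)[CH2:11][CH2:3]C1=O`. In the six-membered ring on the left, chlorine sits on C2, and C2 is bonded to C10, which carries H10. C10 is bonded to C8, which carries H8, and C8 has C7 as its other ring neighbour. The two hydrogens that move thus stand on neighbouring ring carbons, and the carbon bearing chlorine is next to one of them. The second molecule is a five-membered ring closed through a nitrogen, with a methyl group on that nitrogen and two carbonyl groups in the ring. C11 and C3 are joined by the double bond, and each of them is bonded to a carbonyl carbon.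

As drawn, from left to right, this step is a transfer of two hydrogens from a dihydroarene to an alkene, drawn as one step.

Two bonds form, H8-C11 and H10-C3, and two break, H8-C8 and C10-H10. On the right, the six-membered ring still carries its chlorine and is a benzene ring, and C11-C3 drops to a single bond.

The saddle point and the minima on both sides were optimised at B3LYP-D3(BJ)/def2-SVP, and each further level is a single point on those geometries. How high is the barrier at each level, and by how much do the levels differ on this one saddle point? Unless something else is named, an energy here is an electronic energy at B3LYP-D3(BJ)/def2-SVP in the gas phase, and a barrier is counted from the separated molecules. The calculation gives a barrier in electronic energy above the separated molecules at B3LYP-D3(BJ)/def2-SVP in the gas phase that comes to 15.8 kcal/mol. A single point on the optimised structures brings a barrier in electronic energy above the separated molecules at PBE0-D3(BJ)/def2-SVP//B3LYP-D3(BJ)/def2-SVP in the gas phase that comes to 12.8 kcal/mol. The remaining single point yields a barrier in electronic energy above the separated molecules at ωB97X-D/def2-TZVP//B3LYP-D3(BJ)/def2-SVP in the gas phase that comes to 24.9 kcal/mol.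

Now the reaction energies, taken in the same order of levels. The level of the optimisation comes to a -40.8 kcal/mol reaction energy in electronic energy between the separate, relaxed molecules of the two sides at B3LYP-D3(BJ)/def2-SVP in the gas phase. The next single point brings a -41.8 kcal/mol reaction energy in electronic energy between the separate, relaxed molecules of the two sides at PBE0-D3(BJ)/def2-SVP//B3LYP-D3(BJ)/def2-SVP in the gas phase. The remaining one yields a -40.9 kcal/mol reaction energy in electronic energy between the separate, relaxed molecules of the two sides at ωB97X-D/def2-TZVP//B3LYP-D3(BJ)/def2-SVP in the gas phase.

What separates each single point from the level of the optimisation, for the barrier of this step? For the next level in the order, set against B3LYP-D3(BJ)/def2-SVP, PBE0-D3(BJ)/def2-SVP//B3LYP-D3(BJ)/def2-SVP lowers the barrier, counted from the separated molecules, by 3.0 kcal/mol, both in electronic energy in the gas phase. For the remaining one, set against B3LYP-D3(BJ)/def2-SVP, ωB97X-D/def2-TZVP//B3LYP-D3(BJ)/def2-SVP raises the barrier, counted from the separated molecules, by 9.1 kcal/mol, both in electronic energy in the gas phase.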